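What could the forecaster see, and what was kept from it? It saw the drawn structures, the list of bonds that change, the level and the medium. It saw no number. The reactant is `C[C:4](=O)[NH:2]C[C@@H:3](C)[O:8]O`, an acetamide whose nitrogen N2 is joined through a methylene group to the carbon C3, and C3 carries a methyl group and the hydroperoxy oxygen O8. The products are `C[C:4](=O)[O:8]O` and `C[C@@H:3]1C[NH:2]1`. Reading one side against the other gives the bookkeeping. C3-N2 forms, and the three-membered ring of the second product is closed by it. C4-O8 forms, which hands the peroxy group to the acyl carbon. C3-O8 breaks and N2-C4 breaks. The atoms N2, C3, O8 and C4 exchange partners among themselves.

How did the reasoning go from there? The forecaster reasoned that the amide nitrogen would be a poor nucleophile, its lone pair being shared with the carbonyl group. It reasoned that an attack on C3 opposite to the departing oxygen would be awkward inside so small a cyclic array. The forecaster judged the conversion to be unfavourable in energy, so it expected no help from product-like character at the saddle point. A costly barrier was therefore expected. For C3-N2 the forecaster expected a contact that would still be long at the saddle point, since it thought that ring closure would trail the departure of O8. For C4-O8 it expected a somewhat greater advance, because the carbonyl oxygen could take up electron density as O8 approached. The forecaster assumed no strong bias in energy and expected making and breaking to be balanced, so the transition state should sit in the middle of the path.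

What has to be known first? Whether there is a saddle point of this kind at all, and what it looks like. At the optimised saddle point the reacting atoms form a ring of four, and the structure has a single imaginary frequency of 442i cm-1. Where does the ring closure stand there? The geometry shows C3-N2 at 2.03 Å at the transition state, against C3-N2 at 1.47 Å at the product end of the path. The blind forecast of 2.05 Å for C3-N2 at the transition state is 0.02 Å longer than the calculated value and counts as a hit. The next question is the acyl carbon and its new oxygen. There the optimised structure has C4-O8 at 1.62 Å, to be set beside C4-O8 at 1.35 Å at the product end of the path. On that distance, the blind forecast of 1.95 Å for C4-O8 at the transition state is 0.33 Å longer than the calculated value.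

And the two bonds that must go? The bond from C3 to the peroxy oxygen starts with C3-O8 at 1.42 Å at the reactant end of the path and reaches C3-O8 at 2.42 Å at the transition state. The amide bond starts with N2-C4 at 1.36 Å at the reactant end of the path and stands with N2-C4 at 1.49 Å at the transition state.

Lengths alone do not say how far a bond has come, and a second gauge is needed: by bond order is meant the Wiberg bond order in the IAO basis, by charge the IAO charge, at B3LYP-D3(BJ)/def2-SVP. By that gauge, C3-O8 stands at 80% of its change in bond order at the transition state, and N2-C4 stands at 30% of its change in bond order. For the two new bonds, C3-N2 stands at 45% of its change in bond order, while C4-O8 stands at 58% of its change in bond order. Which motion carries the system over the top? In the vibration, of the stretching of the four forming and breaking bonds in the imaginary mode, C3-N2 makes up 77%. Does the path pause anywhere? In the calculation the path runs in one stage. The remaining question of geometry is where the saddle point lies between the two ends, and on average the four forming and breaking bonds stand at 53% of their change in bond order at the transition state. The blind forecast that the transition state would be central holds: the transition state is central.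

Only the energies remain, and they need a convention: what follows is electronic energy at M06-2X/def2-TZVP on geometries from B3LYP-D3(BJ)/def2-SVP in the gas phase wherever nothing else is named, with each barrier counted from the minimum at the reactant end of the path. What do the products cost? The two ends of the path are separated by a reaction energy in electronic energy between the minima at the two ends of the path at M06-2X/def2-TZVP//B3LYP-D3(BJ)/def2-SVP in the gas phase that comes to 30.7 kcal/mol. At this level the two ends lie further apart in energy than the forecaster's assumption of no strong bias implied. How high is the pass between them? The computed climb is an 89.1 kcal/mol barrier in electronic energy above the minimum at the reactant end of the path at M06-2X/def2-TZVP//B3LYP-D3(BJ)/def2-SVP in the gas phase. As to its height, the blind forecast of 45.0 kcal/mol for the barrier in electronic energy above the minimum at the reactant end of the path at M06-2X/def2-TZVP//B3LYP-D3(BJ)/def2-SVP in the gas phase lies 44.1 kcal/mol under the calculated value.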